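I need the bonds that change, so I write the step with its labels: `COc1cccc([C:2]#[N+:6][CH-:4]/[CH:3]=[CH:1]/C)c1>>COc1cccc([C:2]2=[N:6][CH:4]=[CH:3][C@@H:1]2C)c1`. C2-C1 forms, and that is the one new bond in the drawing. It closes a ring of five atoms: C2, N6, C4, C3 and C1. C4-C3 rises to a double bond. C3-C1 drops to a single bond, and C2-N6 drops from a triple to a double bond. No bond breaks in the drawing. On the left, N6 carries a formal plus and C4 a formal minus; on the right, both charges are gone. The aryl ring stays on C2 and the methyl group stays on C1.

The step drawn here, read from left to right, is a 1,5-electrocyclisation of a C-vinyl nitrile ylide.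

Now my questions. How high is the climb to the saddle point? Which number do I mean by the barrier? From which point do I count it?

I fix my ground before any energy: the setting, unless another is named: electronic energy, ωB97M-V/def2-TZVP//B3LYP-D3(BJ)/def2-SVP, the gas phase, with a barrier measured from the reactant at its lowest located minimum. On that footing the calculation finds a barrier of 9.8 kcal/mol in electronic energy above the reactant at its lowest located minimum at ωB97M-V/def2-TZVP//B3LYP-D3(BJ)/def2-SVP in the gas phase.

That is the bare electronic energy, and I go on from it one kind at a time. Adding zero-point energy, I write a barrier of 9.5 kcal/mol in electronic energy with zero-point energy above the reactant at its lowest located minimum at ωB97M-V/def2-TZVP//B3LYP-D3(BJ)/def2-SVP in the gas phase. Enthalpy is next, and I note a barrier of 8.9 kcal/mol in enthalpy above the reactant at its lowest located minimum at ωB97M-V/def2-TZVP//B3LYP-D3(BJ)/def2-SVP in the gas phase. For free energy I take a barrier of 10.8 kcal/mol in free energy (harmonic, 1 atm) above the reactant at its lowest located minimum at ωB97M-V/def2-TZVP//B3LYP-D3(BJ)/def2-SVP in the gas phase. Treating the low modes differently, I reach a barrier of 10.5 kcal/mol in free energy (low modes after Grimme, 1 atm) above the reactant at its lowest located minimum at ωB97M-V/def2-TZVP//B3LYP-D3(BJ)/def2-SVP in the gas phase.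

A standard state is the fixed reference to which a free energy is tied: a set concentration for a dissolved species, a set pressure for a gas. Changing that reference, I have a barrier of 10.8 kcal/mol in free energy (harmonic, 1 M) above the reactant at its lowest located minimum at ωB97M-V/def2-TZVP//B3LYP-D3(BJ)/def2-SVP in the gas phase. With the low-mode treatment, the same reference comes to a barrier of 10.5 kcal/mol in free energy (low modes after Grimme, 1 M) above the reactant at its lowest located minimum at ωB97M-V/def2-TZVP//B3LYP-D3(BJ)/def2-SVP in the gas phase.

Now the starting point. There is one molecule here, so I have no partners and no complex to weigh. The minimum at the reactant end of the path is a zero of its own. Counting from it, I get a barrier of 8.9 kcal/mol in electronic energy above the minimum at the reactant end of the path at ωB97M-V/def2-TZVP//B3LYP-D3(BJ)/def2-SVP in the gas phase.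

Where does the step lead? The step has a -49.1 kcal/mol reaction energy in electronic energy between the minima at the two ends of the path at ωB97M-V/def2-TZVP//B3LYP-D3(BJ)/def2-SVP in the gas phase. It also has a -40.1 kcal/mol reaction energy in electronic energy between the minima at the two ends of the path at B3LYP-D3(BJ)/def2-SVP in the gas phase.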